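Start with me at the reactant end of the path, before any bond has started to change. You are looking at this reaction: `C=CC[N+:9](=[CH2:3])[O-:4].C[C:5]#[C:2]C(F)(F)F>>C=CC[N:9]1[CH2:3][C:2](C(F)(F)F)=[C:5](C)[O:4]1`. The step drawn here, read from left to right, is a 1,3-dipolar cycloaddition of a nitrone to an alkyne.

What do you have on the left? The nitrone is `C=CC[N+:9](=[CH2:3])[O-:4]`, and the alkyne is `CC#CC(F)(F)F`. Take the nitrone atom by atom. N9 carries the formal positive charge and has three neighbours: an allyl group, the methylene carbon C3 through a double bond, and O4 through a single bond. O4 carries the formal negative charge and has no other neighbour. C3 bears two hydrogens besides its link to N9. So the reacting chain of the nitrone runs from C3 through N9 to O4, with a carbon at one end and an oxygen at the other.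

Now the alkyne. C2 and C5 are joined by a triple bond. C2 bears the trifluoromethyl group, and C5 bears a methyl group. So you can tell the two alkyne carbons apart at a glance.

Which bonds form? Two of them. C3-C2 joins the methylene end of the nitrone to the carbon with the trifluoromethyl group, and O4-C5 joins the oxygen to the carbon with the methyl group.

And which bonds break? None, as drawn; the other bonds that change keep a link between their atoms. C3-N9 drops to a single bond. C2-C5 drops to a double bond. N9-O4 is drawn as a single bond on both sides of the arrow.

What stands on the right? The product is `C=CC[N:9]1[CH2:3][C:2](C(F)(F)F)=[C:5](C)[O:4]1`, and it carries no formal charges. Its ring closes through N9, C3, C2, C5 and O4. N9 keeps the allyl group, and the carbon-carbon double bond of that group is drawn the same on both sides. C2 keeps the trifluoromethyl group, C5 keeps the methyl group, and C3 is now a methylene link between N9 and C2.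

At the saddle point the reacting atoms form a ring of five atoms.

A bond's progress is the share made of its change in Wiberg bond order from end to end of the path; the energies, electronic, in the gas phase, at B3LYP-D3(BJ)/def2-SVP, count from the complex of the two partners. The step has a barrier of 12.4 kcal/mol and a reaction energy of -47.3 kcal/mol. The saddle point has C3-C2 at 2.18 Å (bond order 0.32) and O4-C5 at 2.15 Å (bond order 0.29). On the mean the two forming bonds have come 30% of their way at the saddle point; the 223 steps of its class computed alike show a median of 31%, eight of ten between 28% and 33%: this step lies inside that span. Up to a reaction energy of -43.3 kcal/mol, their median, these steps make up the more downhill half, with saddle points at a median of 29%; the other half at 32%: in this class the bonds have come less far at the saddle points of the more downhill steps; this step is of the more downhill half. Three classes computed alike, in the order of their median reaction energies, each with that median and with the median of how far the bonds have come at its saddle points: this step's own class, 223 steps: -43.3 kcal/mol, 31%; 614 steps of the kind a hetero-Diels-Alder reaction of a diene with a heterodienophile: -15.4 kcal/mol, 43%; 73 steps of the kind a 1,5-shift of an acyl group between the two oxygens of an enol ester of a 1,3-dicarbonyl compound: +0.3 kcal/mol, 50%. In this step's class the bonds have come within 3 points of the class's median in eight of ten or more of the steps: so much to allow for on a next step of the class; less far the more downhill that next step is.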